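Read as drawn, the reaction places one acetoxy group and two cyano groups on the carbons of the ring that survives: `CC(=O)O[C:1]1=[CH:7][C@H:2]2[CH2:4][CH2:10][C@@H:5]1[C:8](C#N)=[C:3]2C#N>>CC(=O)O[c:1]1[cH:7][cH:2][c:3](C#N)[c:8](C#N)[cH:5]1.[CH2:4]=[CH2:10]`. As drawn, from left to right, this step is a retro-Diels-Alder loss of an alkene from a bicyclooctadiene to an arene. In the reactant, the bridgehead carbons C2 and C5 are joined by three bridges. One bridge consists of C7 and C1, linked by a double bond. A second consists of C3 and C8, also linked by a double bond. The third consists of C4 and C10, two methylene carbons joined by a single bond. C1 bears the acetoxy group through its oxygen, whereas C7 bears a hydrogen. C3 and C8 each bear a cyano group. C2 and C5 each bear one hydrogen, and C4 and C10 bear two hydrogens each.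

The two bridgeheads have different neighbours. C5 stands between C1, with the acetoxy group, and C8, with a cyano group. C2 stands between C7, with its hydrogen, and C3, with a cyano group. The acetoxy and cyano groups keep their places on the ring throughout, and none of their own bonds is among those that change.

Two bonds break in this step, C2-C4 and C5-C10, and each joins a bridgehead to a methylene carbon of the saturated bridge. No bond forms between atoms that were previously unbonded. C10-C4 rises to a double bond, and the two methylene carbons leave as ethene. The carbons C1, C7, C2, C3, C8 and C5 remain in one six-membered ring, which becomes the ring of the arene. C2-C7, C2-C3, C1-C5 and C5-C8, drawn single in the reactant, gain double-bond character. C7-C1 and C8-C3, drawn double in the reactant, become ring bonds of the arene. In the arene, the two cyano groups stand on the neighbouring carbons C3 and C8, and C5 separates C8 from C1, the carbon with the acetoxy group. C2, C5 and C7 each carry a hydrogen.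

Energies are electronic, at B3LYP-D3(BJ)/def2-SVP in the gas phase, counted from the minimum at the reactant end of the path; how far a bond has come means the share made of its change in Wiberg bond order between the path's two ends. The step has a barrier of 30.9 kcal/mol and a reaction energy of -0.4 kcal/mol. At the saddle point C2-C4 measures 2.11 Å (bond order 0.46) and C5-C10 measures 2.11 Å (bond order 0.46). On the mean the two breaking bonds have come 52% of their way at the saddle point; the 108 steps of its class computed alike show a median of 51%, eight of ten between 49% and 52%: this step lies at the upper edge of that span, within a point of its end. These steps split at their median reaction energy, -5.2 kcal/mol: the more downhill half has its saddle points at a median of 50%, the other half at 52%: in this class the bonds have come less far at the saddle points of the more downhill steps; this step is of the less downhill half. Three classes computed alike, in the order of their median reaction energies, each with that median and with the median of how far the bonds have come at its saddle points: 1,474 steps of the kind a 1,3-dipolar cycloaddition of a nitrile oxide to an alkene: -34.6 kcal/mol, 26%; 183 steps of the kind a 1,3-dipolar cycloaddition of an azimine to an alkene: -29.1 kcal/mol, 39%; this step's own class, 108 steps: -5.2 kcal/mol, 51%. In this step's class the bonds have come within 2 points of the class's median in eight of ten or more of the steps: so much to allow for on a next step of the class; less far the more downhill that next step is. With the geometries unchanged, a better level, ωB97M-V/def2-TZVP, gives this step a barrier of 37.1 kcal/mol and a reaction energy of +3.6 kcal/mol. In electronic energy the step is therefore uphill, not downhill. At ωB97M-V/def2-TZVP the median reaction energy for this step's class would be about 0 kcal/mol in place of -5.2 kcal/mol. At ωB97M-V/def2-TZVP the median reaction energy for the 1,3-dipolar cycloaddition of a nitrile oxide to an alkene would be about -45 kcal/mol in place of -34.6 kcal/mol.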